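In `C[Si](C)(C)[N:9]=[N+:7]=[N-:2].O=C(C(F)(F)F)[CH:8]=[CH2:3]>>C[Si](C)(C)[N:9]1[N:7]=[N:2][C@H:8](C(=O)C(F)(F)F)[CH2:3]1`, the left-hand molecule is a chain of three nitrogens, N9, N7 and N2, with a trimethylsilyl group on N9. N7 bears the formal positive charge, and N2, the terminal atom of the chain, bears the formal negative charge. In the right-hand partner, C8 carries a carbonyl group, whose carbon also bears a trifluoromethyl group, and C3 is the unsubstituted methylene end of the double bond C3-C8. The drawn product shows two new bonds: N9-C3 forms and N2-C8 forms. These close a ring of five atoms, N9, N7, N2, C8 and C3. C3-C8 drops to a single bond. N9-N7 drops to a single bond as well. The trimethylsilyl group stays on N9 and the carbonyl group stays on C8, so both substituents end up on ring atoms.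

The step drawn here, read from left to right, is a 1,3-dipolar cycloaddition of an azide to an alkene.

The saddle point and the minima on both sides were optimised at B3LYP-D3(BJ)/def2-SVP in the gas phase, and the other two levels are single points on those structures. At the saddle point the reacting atoms form a ring of five atoms, and the shape is s-cis: the non-reacting carbonyl group on C8 has its oxygen on the same side of its bond to C8 as the double bond C3-C8. How high is this saddle point at each level, and what reaction energy comes with each level?

Energies are given in electronic energy at B3LYP-D3(BJ)/def2-SVP in the gas phase and a barrier is counted from the separated molecules, unless something else is named. The optimisation's own energies give a barrier that comes to 8.6 kcal/mol in electronic energy above the separated molecules at B3LYP-D3(BJ)/def2-SVP in the gas phase. A first single point yields a barrier that comes to 16.4 kcal/mol in electronic energy above the separated molecules at M06-2X/def2-TZVP//B3LYP-D3(BJ)/def2-SVP in the gas phase. A second single point yields a barrier that comes to 11.7 kcal/mol in electronic energy above the separated molecules at PBE0-D3(BJ)/def2-TZVP//B3LYP-D3(BJ)/def2-SVP in the gas phase.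

Now the reaction energies, in the same sequence of levels. The optimisation's own energies give a -18.5 kcal/mol reaction energy in electronic energy between the separate, relaxed molecules of the two sides at B3LYP-D3(BJ)/def2-SVP in the gas phase. The first single point yields a -17.5 kcal/mol reaction energy in electronic energy between the separate, relaxed molecules of the two sides at M06-2X/def2-TZVP//B3LYP-D3(BJ)/def2-SVP in the gas phase. The second yields a -20.7 kcal/mol reaction energy in electronic energy between the separate, relaxed molecules of the two sides at PBE0-D3(BJ)/def2-TZVP//B3LYP-D3(BJ)/def2-SVP in the gas phase.

How far does each single-point barrier stand from the value of the optimisation's own level? In electronic energy in the gas phase, the change from B3LYP-D3(BJ)/def2-SVP to M06-2X/def2-TZVP//B3LYP-D3(BJ)/def2-SVP raises the barrier, counted from the separated molecules, by 7.8 kcal/mol. For the remaining level, in electronic energy in the gas phase, the change from B3LYP-D3(BJ)/def2-SVP to PBE0-D3(BJ)/def2-TZVP//B3LYP-D3(BJ)/def2-SVP raises the barrier, counted from the separated molecules, by 3.1 kcal/mol.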